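`CO[C:6]1=[CH:3][C:8](=O)[C@H:1]1CC#N>>CO/[C:6]([CH:3]=[C:8]=O)=[CH:1]\CC#N`

`CO[C:6]1=[CH:3][C:8](=O)[C@H:1]1OC(C)(C)C>>CO/[C:6]([CH:3]=[C:8]=O)=[CH:1]\OC(C)(C)C`

Each of the two reactions drawn here, read from left to right, is an electrocyclic ring opening of a cyclobutenone to a vinylketene.

What stays the same in both reactions is the core of the starting material: the cyanomethyl member and the tert-butoxy member each begin as a four-membered carbon ring holding a ketone, a ring double bond and a methoxy group. Walk round the ring as drawn. C6 carries the methoxy group and is double-bonded to C3. C3 carries a hydrogen and is joined to the carbonyl carbon C8. C8 is joined to C1, and C1 is joined back to C6. In both members, C8-C1 breaks and the ring opens. No new bond forms between atoms that were apart. C8-C3 rises to a double bond, C6-C1 rises to a double bond, and C3-C6 drops to a single bond. The one group that differs sits directly on C1, an atom that loses a bond: the cyanomethyl member has a cyanomethyl group there, attached through its methylene carbon, and the tert-butoxy member has a tert-butoxy group, attached through its oxygen. Each product is an open-chain vinylketene, with C8 as the ketene carbon keeping its oxygen. C6 keeps the methoxy group, and C1 keeps the varied group and its hydrogen.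

The geometries come from B3LYP-D3(BJ)/def2-SVP for both levels; for either member a barrier is the height above the reactant at its lowest located minimum; which barrier is the lower is said only for gaps over 1.0 kcal/mol; all barriers here are electronic energies in the gas phase.

At M06-2X/def2-TZVP the calculation gives 26.2 kcal/mol for the cyanomethyl member and 22.9 kcal/mol for the tert-butoxy member; the gap is 3.3 kcal/mol, and the lower barrier is the tert-butoxy member's.

At ωB97M-V/def2-TZVP the barrier is 26.7 kcal/mol for the cyanomethyl member and 23.8 kcal/mol for the tert-butoxy member; the tert-butoxy member's is the lower by 2.9 kcal/mol.

Going from M06-2X/def2-TZVP to ωB97M-V/def2-TZVP, the barrier of the cyanomethyl member moves by +0.5 kcal/mol, that of the tert-butoxy member by +0.9 kcal/mol; the gap between the two, counted as the tert-butoxy member's barrier less the cyanomethyl member's, changes from -3.3 kcal/mol to -2.9 kcal/mol, by 0.4 kcal/mol.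

Over 350 counted pairs, made of 307 reactions of this class, the same change of level moves a barrier by 0.8 kcal/mol in the median and a pair's gap by 0.2 kcal/mol, sizes without sign; eight of ten gaps move by 0.4 kcal/mol or less; the order that is called at M06-2X/def2-TZVP, in 223 pairs, stands at ωB97M-V/def2-TZVP in 205, is turned round in none and is too close to call in 18; this pair is one of those counted.

Where a further pair of the class comes in, the estimate of the gap at ωB97M-V/def2-TZVP is the gap at M06-2X/def2-TZVP, to within 0.4 kcal/mol in eight cases of ten; a barrier by itself moves by 0.8 kcal/mol in the median, at least twice as far as a gap (0.2 kcal/mol); how true either level is lies outside these numbers.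

This pair's own move of the gap, 0.4 kcal/mol, lies within the 0.4 kcal/mol of eight in ten; and the order stands: the lower barrier is the tert-butoxy member's at M06-2X/def2-TZVP and at ωB97M-V/def2-TZVP.

How often such an estimate holds was counted on some computed cases of the class; for further cases it may hold less often.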